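Look at what sits around the sulfur in the reaction as drawn: `O=C[C:10]1=[CH:2][CH2:7][S:6](=O)(=O)[CH2:3][CH:8]=[CH:1]1>>O=C/[C:10]([CH:2]=[CH2:7])=[CH:1]/[CH:8]=[CH2:3].O=[S:6]=O`. What is on S6? Two oxygens, both doubly bonded, and two methylene groups, C7 and C3. Each methylene carbon has one carbon neighbour besides the sulfur: C2 for C7, C8 for C3, and each of those two is an alkene carbon bearing one hydrogen. The formyl group stands on C10, two bonds from C7 and three bonds from C3. The step drawn here, read from left to right, is a cheletropic loss of sulfur dioxide from a 2,7-dihydrothiepine 1,1-dioxide to a hexa-1,3,5-triene whose middle double bond is cis along the chain.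

What, then, is the reactant? You are looking at `O=C[C:10]1=[CH:2][CH2:7][S:6](=O)(=O)[CH2:3][CH:8]=[CH:1]1`, a seven-membered ring of one sulfur and six carbons, with two double bonds in the ring. And the other side? There you have two molecules: `[CH2:3]=[CH:8]/[CH:1]=[C:10](\[CH:2]=[CH2:7])C=O`, an open chain of six carbons, C7, C2, C10, C1, C8 and C3 in that order, with three double bonds and the formyl group on C10; and `O=[S:6]=O`, sulfur dioxide. Which bonds are gone? C7-S6 and C3-S6 break. Which bonds are new? No two atoms that were apart become bonded. Within the chain, C7-C2, C10-C1 and C8-C3 each rise to a double bond, while C2-C10 and C1-C8 each drop to a single bond.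

Electronic energies in the gas phase are used throughout; the geometries come from B3LYP-D3(BJ)/def2-SVP and stay the same at both levels; a reaction energy is the difference between the separate, relaxed molecules of the two sides. This step's reaction energy reads 2.1 kcal/mol at B3LYP/def2-SVP and 11.0 kcal/mol at B3LYP-D3(BJ)/def2-SVP; the shift is +8.9 kcal/mol. For this class (137 counted steps), the same change of level shifts the reaction energy by +8.9 kcal/mol in the median, by +8.4 kcal/mol to +9.9 kcal/mol in eight of ten; this step is among those counted and lies inside that span. Given a further step of the class, add 8.9 kcal/mol to the value at B3LYP/def2-SVP, and the result estimates its reaction energy at B3LYP-D3(BJ)/def2-SVP, give or take 1.0 kcal/mol (how far the span above reaches from its median); such a margin covers the move from one level to the other and says nothing of the error left at the second. Worked on this step, 2.1 kcal/mol plus 8.9 kcal/mol makes 11.0 kcal/mol: the value at B3LYP-D3(BJ)/def2-SVP, to the tenth. B3LYP-D3(BJ)/def2-SVP puts this step's reaction energy too low: on the same geometries ωB97M-V/def2-TZVP gives +20.1 kcal/mol.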